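`C[C:3]([CH3:10])=[C:9](C)[CH-:1][N+:2]#[C:5]c1ccc(Cl)cc1`

One bond has to be made, H10-C5, and one has to be broken, H10-C10, in the reaction `C[C:3]([CH3:10])=[C:9](C)[CH-:1][N+:2]#[C:5]c1ccc(Cl)cc1>>C[C:3](=[CH2:10])/[C:9](C)=[CH:1]\[N:2]=[CH:5]\c1ccc(Cl)cc1`. The step drawn here, read from left to right, is a [1,6] shift of hydrogen from a methyl group, cis to the dipole on the far carbon of the vinyl group, to the nitrile carbon of a C-vinyl nitrile ylide, giving a 2-azatriene. Throughout this discussion, bond orders are Wiberg bond orders in the IAO basis and charges are IAO charges.

The drawing fixes the atoms. H10 starts on C10, the carbon of a methyl group attached to C3, and ends on C5, the carbon that bears the chlorinated benzene ring. C10 and C5 are connected through C3, C9, C1 and N2, so the hydrogen moves between the two ends of a six-atom chain. Besides C10, C3 carries a methyl group, and C9 carries one as well. The reactant bears a formal negative charge on C1 and a formal positive charge on N2; the product as drawn carries no formal charges. A triple bond links N2 and C5 in the reactant, and a double bond links them in the product. As drawn, C10-C3 rises to a double bond, C9-C1 rises to a double bond, and C3-C9 drops to a single bond. The chlorine atom and the benzene ring take no part in the bonds that change as drawn. What the drawing leaves open is the energy of the transfer: how high the path climbs, and where on it the highest point lies.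

For the energies, unless the sentence names something else, read every energy as electronic energy at B3LYP-D3(BJ)/def2-SVP in the gas phase and every barrier as measured from the minimum at the reactant end of the path. Look at H10 and its two carbons, C5 and C10: at 1% of the stretch of the path in which the bonds change, the electronic energy at B3LYP-D3(BJ)/def2-SVP in the gas phase is 4.4 kcal/mol above the minimum at the reactant end of the path, with H10-C5 at 2.10 Å (bond order 0.05), H10-C10 at 1.12 Å (0.89). Staying with H10-C5 and H10-C10, at 51% of that stretch the energy is 8.5 kcal/mol, with H10-C5 at 1.60 Å (bond order 0.23), H10-C10 at 1.19 Å (0.70). The path goes on beyond the point at 51% of that stretch: the energy there is still 30.5 kcal/mol above the minimum at the product end of the path. The calculation gives a reaction energy of -22.0 kcal/mol in electronic energy between the minima at the two ends of the path at B3LYP-D3(BJ)/def2-SVP in the gas phase.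

Where does the transition state lie? The transition state comes at 58% of the stretch of the path in which the bonds change. How far have the bond changes come there? Judged by how far the bond changes have come at the transition state, 39% on average (under 40% early, over 60% late), the transition state is early; the per cent of the stretch says where it lies on the way, which is another measure. The path runs in one stage. How high is the transition state? The computed profile has a 9.1 kcal/mol barrier in electronic energy above the minimum at the reactant end of the path at B3LYP-D3(BJ)/def2-SVP in the gas phase. Beside it stands a 13.3 kcal/mol barrier in electronic energy above the minimum at the reactant end of the path at ωB97M-V/def2-TZVP//B3LYP-D3(BJ)/def2-SVP in the gas phase.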